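The groups on and next to the reacting atoms can be read from the drawn reaction, `Clc1ccc([C:1]#[N+:9][S-:7])cc1.c1coc([CH:6]=[CH2:3])n1>>Clc1ccc([C:1]2=[N:9][S:7][CH2:3][C@@H:6]2c2ncco2)cc1`. The step drawn here, read from left to right, is a 1,3-dipolar cycloaddition of a nitrile sulfide to an alkene. In the nitrile sulfide, C1 carries a para-chlorophenyl group, with the chlorine opposite the point of attachment. C1 is linked to N9 by a triple bond, and N9 is linked to the terminal sulfur S7 by a single bond. N9 bears a formal positive charge and S7 a formal negative charge. The alkene is a vinyl group on an oxazole ring: C6 bears one hydrogen and is attached to the ring carbon between the ring oxygen and the ring nitrogen, while C3 is a methylene end with two hydrogens. On the product side, C1-C6 forms as a new bond and S7-C3 forms as a second new bond. C6-C3 drops to a single bond. C1-N9 is drawn as a triple bond in the reactant and as a double bond in the product. No pair of atoms bonded on the reactant side is left unbonded on the product side. The product is drawn without formal charges and contains a five-membered ring of C1, N9, S7, C3 and C6. In this ring, S7 is bonded to N9 and to the methylene carbon C3. C1 bears the para-chlorophenyl group, and C6 bears the oxazole ring and one hydrogen. C6 is a stereocentre, drawn with a defined configuration. The two levels differ in how the energy is computed, not in the structures: the geometries are those of B3LYP-D3(BJ)/def2-SVP; by reaction energy is meant the difference between the separate, relaxed molecules of the two sides; electronic energies in the gas phase are used throughout. At B3LYP-D3(BJ)/def2-SVP this step's reaction energy is -40.8 kcal/mol; at B3LYP-D3(BJ)/def2-TZVP it is -37.2 kcal/mol, a shift of +3.6 kcal/mol. For this class (792 counted steps), shifts run from +2.7 kcal/mol to +4.7 kcal/mol in eight cases of ten, with a median of +3.6 kcal/mol; this step is among those counted and lies inside that span. For a further step in this class, add 3.6 kcal/mol to its reaction energy at B3LYP-D3(BJ)/def2-SVP to estimate the one at B3LYP-D3(BJ)/def2-TZVP, give or take 1.1 kcal/mol, that span's farthest reach from its median; the margin is on the shift between the two levels alone, not on how accurate either level is. On this step -40.8 kcal/mol plus 3.6 kcal/mol gives -37.2 kcal/mol, which is the value computed at B3LYP-D3(BJ)/def2-TZVP to the tenth. This step's reaction energy is better taken from ωB97M-V/def2-TZVP, which on the same geometries gives -49.9 kcal/mol.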